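Let us begin with what the forecaster could see, and what it could not. It could see the two structures, the bonds that change, the level, the medium and the question, and it could see no number of the calculation. You are in the same position for the moment, so start with the drawings. What are the two molecules? Partner A is `[CH2:1]=[CH:2][C:3](=[CH2:9])C(F)(F)F`, which bears C1, C2, C3 and C9, and partner B is `O=C1C=CC(=O)[C:6](Cl)=[CH:5]1`, which bears C5 and C6.

What can you read off them? On partner A the chain runs C1, C2, C3, C9, with the trifluoromethyl group on C3, and both C1 and C9 are methylene ends. On partner B, C5 and C6 make up one of the two ring double bonds, and the chlorine stands on C6. Two bonds form, C1-C5 and C9-C6, and a new ring of six atoms closes. In the same step each of C1-C2, C3-C9 and C5-C6 drops to a single bond, and C2-C3 rises to a double bond.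

How did the forecaster reason from there? The forecaster reasoned that partner B was a strongly electron-poor dienophile. It thought that the chlorine on C6 would lower the unoccupied orbital further and make C5 the more electrophilic end. The trifluoromethyl group on C3 should weaken partner A as an electron donor. The forecaster expected the barrier to be raised by the weaker push from the diene and kept in check by the activated dienophile.

And the two new bonds? The forecaster reasoned that C1-C5 would be the shorter one, since it joined the diene end remote from the trifluoromethyl group to the unsubstituted carbon. The forecaster expected C9-C6 to stay longer at the transition state, because C6 carried the chlorine and both ends of that bond looked electron-poor. The forecaster concluded that the transition state should be early, with both forming bonds still long, because the dienophile was activated and the overall reaction looked strongly exothermic.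

Now turn to the calculation, and settle the convention straight away: energies are given in electronic energy at ωB97M-V/def2-TZVP//B3LYP-D3(BJ)/def2-SVP in the gas phase, unless something else is named, and a barrier is counted from the separated molecules. How high is the climb? The cheaper functional alone yields a barrier in electronic energy above the separated molecules at B3LYP-D3(BJ)/def2-SVP in the gas phase that comes to 6.2 kcal/mol. The figure that counts here is a barrier in electronic energy above the separated molecules at ωB97M-V/def2-TZVP//B3LYP-D3(BJ)/def2-SVP in the gas phase that comes to 13.3 kcal/mol. The blind forecast of 17.0 kcal/mol for the barrier in electronic energy above the separated molecules at ωB97M-V/def2-TZVP//B3LYP-D3(BJ)/def2-SVP in the gas phase was 3.7 kcal/mol too high. And where does the step end? The calculation arrives at a reaction energy of -48.0 kcal/mol in electronic energy between the separate, relaxed molecules of the two sides at ωB97M-V/def2-TZVP//B3LYP-D3(BJ)/def2-SVP in the gas phase.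

What does it cost to bend the two partners into their shapes at the saddle point? The electronic distortion energy of partner B at B3LYP-D3(BJ)/def2-SVP in the gas phase, 11.2 kcal/mol, is smaller than that of partner A, 20.2 kcal/mol. Against that cost stands an electronic interaction energy of -25.3 kcal/mol between the two distorted partners at the transition state at B3LYP-D3(BJ)/def2-SVP in the gas phase.

Which pair of frontier orbitals should you look at? Here is the pair: the gap from the HOMO of partner B to the LUMO of partner A at B3LYP-D3(BJ)/def2-SVP, 6.2 eV, is larger than the gap from the HOMO of partner A to the LUMO of partner B at B3LYP-D3(BJ)/def2-SVP, 3.3 eV. Before we follow the electrons, one note on terms: the charges are IAO charges and the bond orders are of Wiberg's kind, in the IAO basis, at B3LYP-D3(BJ)/def2-SVP. Partner A has given up 0.14 e of charge at the transition state, and partner B has taken up 0.14 e of charge at the transition state. You can trace this at the diene ends. Compare C1 with a charge of -0.26 e at the reactant end of the path with C1 with a charge of -0.22 e at the transition state. The other end offers C9 with a charge of -0.26 e at the reactant end of the path beside C9 with a charge of -0.24 e at the transition state.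

And how does the change run along the path? Along the path the bonds change in one stage.

Now take a ruler to the saddle point. The optimised structure has C1-C5 measuring 2.12 Å at the transition state. The forecast of 2.15 Å for C1-C5 was 0.03 Å too long, which counts as a hit. On the other side of the new ring you find C9-C6 measuring 2.35 Å. The forecast of 2.45 Å for C9-C6 was 0.10 Å too long, which counts as a hit. For scale, the finished ring has C1-C5 measuring 1.55 Å at the product end of the path and C9-C6 measuring 1.52 Å.

How far have the bonds come? The two new ones stand with C1-C5 with a bond order of 0.41 at the transition state and C9-C6 with a bond order of 0.29. C1-C5 has covered 42% of the way to its product bond order, and C9-C6 has covered 29% of the way to its product bond order. On average the two forming bonds stand at 36% of their change in bond order, and the calculation assigns a synchronicity of 0.82 at the transition state. Inside partner A you find C2-C3 with a bond order of 1.35 at the transition state, C1-C2 with a bond order of 1.44 and C3-C9 with a bond order of 1.49. Inside partner B there is C5-C6 with a bond order of 1.38.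

That leaves the look of the saddle point as a whole. The blind forecast that the transition state would be early holds: the transition state is early.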